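In `CC(C)Oc1ccc[n:5]c1.C[C:3](=[O:1])[O:2][OH:9]>>CC(C)Oc1ccc[n+:5]([O-:9])c1.C[C:3]([OH:1])=[O:2]`, N5-O9 and H9-O1 have to be made, while O9-H9 and O9-O2 have to be broken. As drawn, from left to right, this step is an oxidation of a pyridine at nitrogen to its N-oxide by a peracid.

What stands at the nitrogen? The pyridine `CC(C)Oc1ccc[n:5]c1` has a six-membered ring of five carbons and N5. N5 has two ring carbons as its neighbours, and it carries no hydrogen and no formal charge. One ring carbon lies between N5 and the carbon that bears the ether oxygen. That oxygen links the ring to an isopropyl group, whose central carbon holds two methyl groups.

What stands at the oxygen that is to be transferred? The peracid `C[C:3](=[O:1])[O:2][OH:9]` is peracetic acid. C3 carries a methyl group, a double bond to O1 and a single bond to O2. O2 is joined to O9, and O9 has H9 as its other partner, which places O9 at the end of the chain.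

What do the products show at these atoms? In `CC(C)Oc1ccc[n+:5]([O-:9])c1`, O9 has N5 as its only partner. N5 bears a formal positive charge and O9 a formal negative charge. The other product, `C[C:3]([OH:1])=[O:2]`, is acetic acid. O9 has gone from this fragment, and the former H9 stands on O1. C3-O1 drops to a single bond, and O2-C3 rises to a double bond.

The zero of every barrier is the separated molecules; no structure was relaxed in a solvent model: each such model acts on the gas-phase geometries as they are; the level is B3LYP-D3(BJ)/def2-SVP throughout, and the kind of energy is electronic.

In the gas phase this step's barrier is 11.1 kcal/mol; in a conductor-like polarizable continuum model of toluene it is 8.7 kcal/mol: a change of -2.4 kcal/mol.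

Taking the 57 counted steps of the class together, the median shift of the barrier is -2.4 kcal/mol; eight of ten lie between -2.8 kcal/mol and -1.7 kcal/mol; this step is one of the counted; it lies within that span.

With a further step of the class in view, to get the barrier in the conductor-like model of toluene, take 2.4 kcal/mol off the one in the gas phase, the margin being 0.7 kcal/mol (so far does the span reach from its median); the margin is on the shift alone, not on how true the continuum model is.

Put to this step, the rule gives 11.1 kcal/mol less 2.4 kcal/mol, or 8.7 kcal/mol: to the tenth the barrier computed in the conductor-like model of toluene; with nothing taken off the gap would be 2.4 kcal/mol.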